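`CC(C)OC(=O)[N:4]=[S@:6](C)[CH2:1][CH3:7]`

On the left, S6 carries three groups: a methyl group, an ethyl group attached through its methylene carbon C1, and N4, drawn with a double bond to sulfur. N4 also carries a carbonyl group, and the single-bonded oxygen of that carbonyl group bears an isopropyl group. C7 is the methyl end of the ethyl group, and H7 is one of its three hydrogens. S6 is drawn as a stereocentre with a defined configuration. The whole step as drawn is `CC(C)OC(=O)[N:4]=[S@:6](C)[CH2:1][CH3:7]>>[CH2:7]=[CH2:1].CC(C)OC(=O)[NH:4][S:6]C`. As drawn, from left to right, this step is a syn elimination of a sulfilimine over five centres, the nitrogen taking the beta hydrogen, giving an alkene and a sulfenamide. One molecule, `[CH3:7][CH2:1][S@@:6](C)=[N:4]C(=O)OC(C)C`, stands on the left, and two stand on the right. The first of these is ethene, `[CH2:7]=[CH2:1]`, built on C7 and C1, each now a methylene carbon. The second is the sulfenamide `C[S:6][NH:4]C(=O)OC(C)C`, in which N4 bears the former H7, the carbonyl group and S6, and S6 bears a methyl group. H7 passes from C7 to N4, so the N-H bond H7-N4 forms and C7-H7 breaks. C1-S6 breaks as well, and C7-C1 rises to a double bond. The link between sulfur and nitrogen is drawn double on the left and single on the right. Electronic energies in the gas phase are used throughout; a reaction energy is the difference between the separate, relaxed molecules of the two sides; both levels are run on one set of geometries, from B3LYP-D3(BJ)/def2-SVP. The reaction energy of this step is -5.6 kcal/mol at B3LYP-D3(BJ)/def2-SVP, -1.6 kcal/mol at B3LYP-D3(BJ)/def2-TZVP; that is a shift of +4.0 kcal/mol. In this class, with 95 steps counted, the median shift is +3.6 kcal/mol and eight of ten fall between +2.5 kcal/mol and +4.8 kcal/mol; this step is among those counted and lies inside that span. For a further step of this class, the reaction energy at B3LYP-D3(BJ)/def2-TZVP is estimated as the one at B3LYP-D3(BJ)/def2-SVP plus 3.6 kcal/mol, usually to within 1.2 kcal/mol, as far as that span reaches from the median; what the margin covers is the shift's spread among the counted steps, not the error of either level. This step by the rule: -5.6 kcal/mol plus 3.6 kcal/mol comes to -2.0 kcal/mol; the value computed at B3LYP-D3(BJ)/def2-TZVP is -1.6 kcal/mol; the difference, 0.4 kcal/mol, is inside the margin; without the median shift the two values lie 4.0 kcal/mol apart.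

How often such an estimate holds was counted on some computed cases of the class; for further cases it may hold less often.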